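`CO[C:4]([O:2][CH2:1][C:6](C1CCC1)=[CH2:8])=[S:9]`

The ring of atoms in which the bonds change has six members, taken in turn C1, O2, C4, S9, C8 and C6, and the reaction as drawn carries these labels: `CO[C:4]([O:2][CH2:1][C:6](C1CCC1)=[CH2:8])=[S:9]>>CO[C:4](=[O:2])[S:9][CH2:8][C:6](C1CCC1)=[CH2:1]`. As drawn, from left to right, this step is a [3,3] rearrangement of an O-allylic thiono compound to the S-allylic thiolo compound, drawn as one step. Each side is one molecule, and the two molecules are isomers. In the reactant, `[CH2:8]=[C:6]([CH2:1][O:2][C:4](=[S:9])OC)C1CCC1`, O2 bridges C4 and the methylene carbon C1, S9 is a terminal atom doubly bonded to C4, and the carbon-carbon double bond joins C6 to C8, with C8 as its methylene end. In the product, `[CH2:1]=[C:6]([CH2:8][S:9][C:4](=[O:2])OC)C1CCC1`, S9 bridges C4 and C8, O2 is a terminal atom doubly bonded to C4, and the carbon-carbon double bond joins C6 to C1, with C1 as its methylene end. The new bond on the product side is S9-C8, between the sulfur and a methylene carbon. The bond that is gone is O2-C1, between the bridging oxygen and the other methylene carbon. At C4, C4-O2 rises to a double bond and S9-C4 drops to a single bond. At C6, C1-C6 rises to a double bond and C6-C8 drops to a single bond. Outside the ring, a methoxy group is attached to C4 and a cyclobutyl ring to C6. Throughout this class one molecule becomes another; everything here is at B3LYP-D3(BJ)/def2-SVP in the gas phase, the geometries and harmonic frequencies too; a reaction energy here is the product side's energy less the reactant side's, taken between the reactant and the product, each at its lowest located minimum; free energies are for ideal gases at 298.15 K, each species at 1 atm. A correction of -0.5 kcal/mol leads from this step's reaction energy of -17.7 kcal/mol in electronic energy to -18.2 kcal/mol in free energy. This correction is made of -0.6 kcal/mol in zero-point energy and thermal enthalpy and +0.1 kcal/mol in the entropy term. Across all classes, over 14,077 computed steps in which one molecule becomes another (none larger than 26 non-hydrogen atoms), 0.0 kcal/mol is the median correction, and from -1.7 kcal/mol to +2.8 kcal/mol lie four in five; so a step of no known class is estimated by its electronic reaction energy unchanged, with 2.8 kcal/mol as the margin. The 344 steps counted for this class have their median correction at -1.0 kcal/mol, and four in five of the corrections lie between -1.8 kcal/mol and -0.2 kcal/mol; this step lies inside that range. The finer rule puts the reaction energy in free energy of a further step of the class at its electronic reaction energy less 1.0 kcal/mol, margin 0.8 kcal/mol, that range's farthest reach from its median; such a margin covers the correction alone and says nothing of how accurate either reaction energy is. Worked on this step, the rule by the count of molecules keeps -17.7 kcal/mol; computed: -18.2 kcal/mol; 0.5 kcal/mol apart, inside the count's margin of 2.8 kcal/mol. The class's rule, worked likewise: -17.7 kcal/mol less 1.0 kcal/mol gives -18.7 kcal/mol, 0.5 kcal/mol from the computed -18.2 kcal/mol, inside the class's margin of 0.8 kcal/mol; on this step neither rule is the closer.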